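Student: How high is the barrier for moving a methyl group across this ring, and how near did a guess from the structures alone come?

Let us begin with what the forecaster could see. It had the reactant `CC1N[C:8](C)([CH3:1])[NH:2][C:6]1=O`, the product `[H]/[N:2]=[C:8](\C)NC(C)[C:6](=O)[CH3:1]`, the list of bonds that change, and the method that was going to be used. It had no energy, no length and no geometry from any calculation.

The drawn structures already say a good deal. The reactant is a ring of five atoms. C8 carries two methyl groups, and one of them is C1. C8 is bonded to N2, and N2 is bonded to the carbonyl carbon C6. In the product the methyl carbon sits on the carbonyl carbon, so C1-C6 forms. C8-C1 breaks. N2-C6 breaks, and that opens the ring. C8-N2 rises to a double bond. The four reacting atoms C1, C8, N2 and C6 make up a ring of four atoms at the transition state.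

From there the forecaster reasoned toward a barrier. It pictured the methyl group bridging C8 and C6 in a four-membered arrangement. The forecaster argued that a methyl group has no pi system to support a bridging position. It thought that the nitrogen lone pair would help only by starting the new double bond to C8. The forecaster also assumed that the special stability of the amide would have to be given up on the way. The barrier was expected to be very high.

On geometry, the forecaster pictured the methyl group roughly midway between the two carbons, with both partial bonds expected to be long. It reasoned that the carbonyl carbon would still be largely trigonal and reluctant to accept, so it expected the breaking bond to be the shorter of the two. The forecaster judged the reaction to be roughly thermoneutral, so it expected a central transition state.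

Now to the calculation, starting with the geometry of the saddle point. The calculation gives 2.25 Å for C1-C6 and 2.42 Å for C8-C1 and 1.52 Å for N2-C6 at the transition state. The reference for the breaking bond is C8-C1 at 1.53 Å at the reactant end of the path. For how far each bond has come, a convention is needed: the charges are IAO charges and the bond orders are of Wiberg's kind, in the IAO basis, at B3LYP-D3(BJ)/def2-SVP. On that scale, C8-C1 has covered 78% of the way to its product bond order at the transition state, while C1-C6 has covered 33% of the way to its product bond order. For the three bonds as a group, on average the three forming and breaking bonds stand at 48% of their change in bond order.

Next the energies, again with a convention: barriers are counted from the minimum at the reactant end of the path; unless something else is named they are given in electronic energy, in the gas phase, at ωB97M-V/def2-TZVP//B3LYP-D3(BJ)/def2-SVP. The calculation gives a barrier of 84.1 kcal/mol in electronic energy above the minimum at the reactant end of the path at ωB97M-V/def2-TZVP//B3LYP-D3(BJ)/def2-SVP in the gas phase. For the balance between the two ends it gives a reaction energy of 15.8 kcal/mol in electronic energy between the minima at the two ends of the path at ωB97M-V/def2-TZVP//B3LYP-D3(BJ)/def2-SVP in the gas phase. At this level the reaction is more uphill than the forecaster's guess of roughly thermoneutral.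

The verdicts can now be taken item by item. On the new bond to the carbonyl carbon: the blind forecast of 2.20 Å for C1-C6 at the transition state came out 0.05 Å too short, which counts as a hit. On the bond that lets the methyl group go: the forecast of 2.05 Å for C8-C1 came out 0.37 Å too short. On the place of the saddle point along the path: the blind forecast that the transition state would be central holds: this is a central transition state. On the height of the climb: the blind forecast of 65.0 kcal/mol for the barrier in electronic energy above the minimum at the reactant end of the path at ωB97M-V/def2-TZVP//B3LYP-D3(BJ)/def2-SVP in the gas phase came out 19.1 kcal/mol too low.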